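`[N-:9]=[N+:6]=[O:5].CC(C)(C)OC(=O)[CH:2]=[CH2:8]`

Which atoms of the two molecules join in this step, and which bonds are new and which are gone on the product side?

A tert-butyl ester group sits on C2 through its carbonyl carbon, and C8 carries two hydrogens, in the reaction as drawn: `[N-:9]=[N+:6]=[O:5].CC(C)(C)OC(=O)[CH:2]=[CH2:8]>>CC(C)(C)OC(=O)[C@@H:2]1[N:9]=[N:6][O:5][CH2:8]1`.

As drawn, from left to right, this step is a 1,3-dipolar cycloaddition of nitrous oxide to an alkene.

On the left stand two molecules. One is nitrous oxide, an open chain of three atoms with N6 in the middle, N9 at one end bearing a formal negative charge, O5 at the other end, and a formal positive charge on N6. The other is the alkene, whose double bond joins C2 to C8; C2 also bears one hydrogen. On the right stands one neutral molecule, a ring of five atoms in the order C2, N9, N6, O5, C8. Two bonds form: O5-C8 links the oxygen end of the chain to the methylene carbon, and N9-C2 links the nitrogen end to the carbon that bears the ester group. C8-C2 drops to a single bond, and O5-N6 drops to a single bond. The formal charges on N9 and N6 are gone. In the product C2 is a stereocentre, with hydrogen, the ester group, N9 and C8 as its four neighbours, and the drawing fixes one configuration there.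

One set of geometries, optimised at B3LYP-D3(BJ)/def2-SVP, serves both levels; a reaction energy is the difference between the separate, relaxed molecules of the two sides; the comparison is of electronic energies in the gas phase.

At B3LYP/def2-SVP this step's reaction energy is -0.1 kcal/mol; at B3LYP-D3(BJ)/def2-SVP it is -4.1 kcal/mol: a shift of -4.0 kcal/mol.

In this class, with 284 steps counted, the shift has its median at -5.0 kcal/mol; -6.1 kcal/mol to -4.0 kcal/mol holds eight of ten; this step is among those counted and lies at the upper end of that span.

With a further step of this class in hand, the estimate of the reaction energy at B3LYP-D3(BJ)/def2-SVP is the value at B3LYP/def2-SVP less 5.0 kcal/mol, with a margin of 1.1 kcal/mol, as far as that span reaches from the median; the margin is on the shift between the two levels alone, not on how accurate either level is.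

On this step: -0.1 kcal/mol less 5.0 kcal/mol gives -5.1 kcal/mol; the calculation at B3LYP-D3(BJ)/def2-SVP has -4.1 kcal/mol, a gap of 1.0 kcal/mol, inside the margin; the rule aside, 4.0 kcal/mol separates the value at B3LYP/def2-SVP from the value at B3LYP-D3(BJ)/def2-SVP.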